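The methyl member is `CO[C:2](C)=[C:8]=O.C[CH:9]=[O:6]>>CO[C@:2]1(C)[C:8](=O)[O:6][C@@H:9]1C`, and the cyclopropyl member is `CO[C:2](C)=[C:8]=O.C1CC1[CH:9]=[O:6]>>CO[C@:2]1(C)[C:8](=O)[O:6][C@@H:9]1C1CC1`. The pair shown is made of two reactions of a single class: from left to right as drawn, a [2+2] cycloaddition of a ketene with a carbonyl compound to a beta-lactone each time.

What stays the same in both reactions is the ketene `CO[C:2](C)=[C:8]=O` on the left-hand side, with a methoxy group and a methyl group on C2 and a double bond from C2 to C8. Beside it stands an aldehyde with a double bond between C9 and O6: `C[CH:9]=[O:6]` in the methyl member, `C1CC1[CH:9]=[O:6]` in the cyclopropyl member. On the right-hand side the two have become one molecule, `CO[C@:2]1(C)[C:8](=O)[O:6][C@@H:9]1C` in the methyl member and `CO[C@:2]1(C)[C:8](=O)[O:6][C@@H:9]1C1CC1` in the cyclopropyl member. Each of these molecules contains a four-membered lactone ring. The right-hand side has two bonds that the left-hand side lacks: C2-C9 and C8-O6 form, and they close the ring of C2, C8, O6 and C9. Nothing between these atoms is lost outright: C2-C8 drops to a single bond, and C9-O6 drops to a single bond. The one group changed from one member to the other is the group on C9, methyl in the methyl member and cyclopropyl in the cyclopropyl member. It sits directly on C9 on both sides, on an atom whose bonds change: on the left-hand side on the carbonyl carbon of the aldehyde, on the right-hand side on a ring atom bonded to C2 and O6.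

Either member's reaction energy is a difference between the separate, relaxed molecules of the two sides: right-hand side less left-hand side; the structures of reactants and products were optimised once, at B3LYP-D3(BJ)/def2-SVP, and their harmonic frequencies come from that level too; lower means more negative or less positive, and a lower member is named only where the two differ by more than 1.0 kcal/mol; only the kind of energy changes; level and medium stay B3LYP-D3(BJ)/def2-SVP and the gas phase; each free energy is that of ideal gases at 1 atm and 298.15 K; where two molecules become one, the free motion of two is traded for vibration in one, and the entropy so lost puts the reaction energy in free energy above the electronic one. The methyl member's reaction energy in electronic energy amounts to -42.5 kcal/mol, the cyclopropyl member's to -39.4 kcal/mol: the methyl member is lower in reaction energy by 3.1 kcal/mol. The reaction energies in free energy are -23.7 kcal/mol (the methyl member) and -21.2 kcal/mol (the cyclopropyl member): the methyl member is lower in reaction energy by 2.5 kcal/mol. On paper, the cyclopropyl member's reaction forwards and the methyl member's backwards add up to an exchange, whose energy is the cyclopropyl member's reaction energy less the methyl member's. On going from electronic energy to free energy the reaction energy of the methyl member shifts by +18.8 kcal/mol, the one of the cyclopropyl member by +18.2 kcal/mol; that takes the difference from +3.1 kcal/mol to +2.5 kcal/mol: a change of 0.6 kcal/mol. The count for this class covers 461 pairs built from 357 reactions: the median sizes are 18.1 kcal/mol for the shift of a reaction energy and 0.3 kcal/mol for the change of a difference; in eight pairs out of ten the change stays at 0.7 kcal/mol or less; of 393 pairs with a lower member in electronic energy, that member is still the lower in free energy in 378, the other one in none, and the call is too close in 15; that count includes this pair. On a further pair from this class, take the difference in free energy to be its value in electronic energy: within 0.7 kcal/mol of that value eight times out of ten; the ranking is kept in 378 of 393 ranked pairs; one reaction energy alone shifts by 18.1 kcal/mol in the median, at least double the 0.3 kcal/mol of a difference; whether the harmonic treatment is right in itself, these counts do not say. For this pair the rule is off by 0.6 kcal/mol, a miss within the 0.7 kcal/mol that covers eight pairs in ten; the ranking is the same both times: the methyl member lies lower in electronic energy and in free energy.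

How often such an estimate holds was counted on some computed cases of the class; for further cases it may hold less often.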